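Reading this as a synthetic chemist, I look at what sits on the reacting atoms. In `C1CC1[N+:7](=[CH2:8])[O-:3]` the carbon C8 is a bare methylene end, with two hydrogens and a double bond to N7. N7 carries the formal plus charge and a cyclopropyl group, and its third neighbour is O3, which carries the formal minus charge. The reacting stretch of this molecule runs over three atoms: C8, N7 and O3. In `CS(=O)(=O)[C:2]#[N:9]` the carbon C2 carries a methylsulfonyl group and is triple-bonded to N9, and N9 has no other neighbour. The two ends of that triple bond are the other reacting atoms.

Put the two molecules together and the drawing gives `CS(=O)(=O)[C:2]1=[N:9][CH2:8][N:7](C2CC2)[O:3]1`. Here O3 is bonded to C2 and C8 is bonded to N9. Two bonds form, C8-N9 and O3-C2. C8-N7 drops to a single bond, and N9-C2 is drawn triple on the left and double on the right. The product holds a five-membered ring, made of two nitrogens, two carbons and one oxygen. The cyclopropyl group stays on N7 and the methylsulfonyl group stays on C2.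

As drawn, from left to right, this step is a 1,3-dipolar cycloaddition of a nitrone to a nitrile.

The drawing tells me which bonds change. It leaves open where the top of the climb lies and how high it stands. For the energies, barriers are counted from the complex of the two partners; unless something else is named they are given in electronic energy, in the gas phase, at B3LYP-D3(BJ)/def2-SVP. For the bonds, the bond orders are of Wiberg's kind, in the IAO basis. The path runs in one stage.

I watch C8-N9 and O3-C2 along that path: at 1% of the stretch of the path in which the bonds change the electronic energy at B3LYP-D3(BJ)/def2-SVP in the gas phase is 2.9 kcal/mol above the complex of the two partners, with C8-N9 at 2.65 Å (bond order 0.06), O3-C2 at 2.34 Å (0.10). Where does the transition state lie? The transition state comes at 56% of the stretch of the path in which the bonds change. How high does the energy stand there? The saddle point comes with a 14.1 kcal/mol barrier in electronic energy above the complex of the two partners at B3LYP-D3(BJ)/def2-SVP in the gas phase. Beside it stands a 15.5 kcal/mol barrier in electronic energy above the complex of the two partners at ωB97M-V/def2-TZVP//B3LYP-D3(BJ)/def2-SVP in the gas phase. How far have the bond changes come at that point? Judged by how far the bond changes have come at the transition state, 41% on average (under 40% early, over 60% late), the transition state is central; the per cent of the stretch says where it lies on the way, which is another measure.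

Then I look again at C8-N9 and O3-C2: at 73% of the stretch of the path in which the bonds change the electronic energy at B3LYP-D3(BJ)/def2-SVP in the gas phase is 8.6 kcal/mol above the complex of the two partners, with C8-N9 at 1.88 Å (bond order 0.63), O3-C2 at 1.59 Å (0.75). At 73% of that stretch the path is not yet at its end: the energy there lies 24.9 kcal/mol above the minimum at the product end of the path. The calculation gives a reaction energy in electronic energy between the minima at the two ends of the path at B3LYP-D3(BJ)/def2-SVP in the gas phase that comes to -16.3 kcal/mol.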